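The reactant `Fc1cc(F)cc(/[CH:2]=[CH:6]\[O:1][CH2:3][CH:5]=[CH2:9])c1` carries one ring substituent, and it stands on a reacting atom: C2 bears a difluorophenyl ring and one hydrogen. C2 is double-bonded to C6, and C6 carries one hydrogen and the ether oxygen O1. The ring and O1 are drawn cis across that double bond. On the far side of O1 sits an unsubstituted allyl group: C3 is a methylene carbon joined to O1, C5 is the next carbon with one hydrogen, and C9 is the terminal methylene, double-bonded to C5. No other group stands on any of these six atoms.

What must happen to these atoms? The whole change is `Fc1cc(F)cc(/[CH:2]=[CH:6]\[O:1][CH2:3][CH:5]=[CH2:9])c1>>Fc1cc(F)cc([C@@H:2]([CH2:9][CH:5]=[CH2:3])[CH:6]=[O:1])c1`. C2-C9 forms and O1-C3 breaks. C6-O1 rises to a double bond and C3-C5 rises to a double bond, while C2-C6 drops to a single bond and C5-C9 drops to a single bond. The product `[CH2:3]=[CH:5][CH2:9][C@@H:2]([CH:6]=[O:1])c1cc(F)cc(F)c1` is an aldehyde with C6 as its carbonyl carbon. C2 now carries the ring, the aldehyde carbon and the allyl chain, and that chain ends in the double bond between C5 and C3.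

Do the two paths differ in any of these bonds? They share every one of them, from the same reactant to the same product. In either path the reacting atoms form a ring of six atoms at the transition state. The difference lies in the name of that ring's shape: one path goes through a boat, the other through a chair.

What would one expect from the structures alone? The forecaster reasoned that a chair would keep the forming and breaking bonds staggered. It thought that a boat would bring eclipsing contacts and push the ring on C2 toward the allyl fragment. The forecaster judged that the bare allyl fragment would offer nothing to offset the chair's advantage. It reasoned that the difluorophenyl ring would act equally on both geometries and would leave their order unchanged. The forecaster expected that the chair path would have the lower barrier, and it guessed a size for the gap as well.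

The level is ωB97M-V/def2-TZVP//B3LYP-D3(BJ)/def2-SVP in the gas phase and the energies are given in electronic energy, unless something else is named; a barrier is counted from the reactant at its lowest located minimum. The blind forecast that the chair path would have the lower barrier holds: the barrier in electronic energy above the reactant at its lowest located minimum at ωB97M-V/def2-TZVP//B3LYP-D3(BJ)/def2-SVP in the gas phase on the chair path, 31.5 kcal/mol, is lower than that on the boat path, 35.6 kcal/mol. On the size of the gap, the blind forecast of 5.0 kcal/mol for the gap by which the chair path would lie below the other, both barriers taken in electronic energy above the reactant at its lowest located minimum at ωB97M-V/def2-TZVP//B3LYP-D3(BJ)/def2-SVP in the gas phase, came out 0.9 kcal/mol too large, which counts as a hit.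

With both barriers in hand, what does the comparison come to? The chair path is favoured over the boat path, of the paths computed, and the barrier in electronic energy above the reactant at its lowest located minimum at ωB97M-V/def2-TZVP//B3LYP-D3(BJ)/def2-SVP in the gas phase of the chair path lies 4.1 kcal/mol below that of the boat path.

How much energy separates the product from the reactant along each path? The reaction energy in electronic energy between the separate, relaxed molecules of the two sides at ωB97M-V/def2-TZVP//B3LYP-D3(BJ)/def2-SVP in the gas phase on the boat path, -15.6 kcal/mol, and that on the chair path, -15.1 kcal/mol, are about the same.

What do the two transition states look like in their bonds? The bond orders are of Wiberg's kind, in the IAO basis and the charges are IAO charges, at B3LYP-D3(BJ)/def2-SVP. The transition state is central in both paths.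

Of the forming C2-C9 and the breaking O1-C3, which has come further on each path? O1-C3 is further along than C2-C9 at the boat transition state. At the chair transition state, C2-C9 is less advanced than O1-C3.

The breaking bond can also be compared across the two paths. The share of its change in bond order that O1-C3 has made at the boat transition state, 68%, is larger than that at the chair transition state, 60%.

And the forming bond, with the charges on the atoms at its ends and at the ends of the breaking bond? The two paths are about the same in the share of its change in bond order that C2-C9 has made, the charge on C2, the charge on O1, the charge on C3 and the charge on C9, all at the transition state.

And the barriers from the method that supplied the geometries? The barrier in electronic energy above the reactant at its lowest located minimum at B3LYP-D3(BJ)/def2-SVP in the gas phase on the chair path, 25.5 kcal/mol, is lower than that on the boat path, 28.7 kcal/mol.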